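Cyano member, then 3-pyridyl member: `N#C[C:8](C#N)=[CH:4][CH2:5][N:6]=[N+:7]=[N-:1]>>N#C[C:8](C#N)([CH:4]=[CH2:5])[N:1]=[N+:7]=[N-:6]` and `c1cncc([C:8](c2cccnc2)=[CH:4][CH2:5][N:6]=[N+:7]=[N-:1])c1>>c1cncc([C:8](c2cccnc2)([N:1]=[N+:7]=[N-:6])[CH:4]=[CH2:5])c1`. The two reactions shown share their class: either one, taken from left to right as drawn, is a [3,3]-sigmatropic shift of an allylic azide (Winstein rearrangement).

Both reactions have the same six labelled atoms, C8, C4, C5, N6, N7 and N1, and the same bond changes between them. On the left-hand side of each stands an open chain: C8 carries a double bond to C4, C4 is joined to the methylene carbon C5, and C5 carries the azide group through N6, with N7 in the middle and N1 at the free end. On the right-hand side the azide group sits on C8 through N1, N6 is the free end, and C4 and C5 make up a vinyl group on C8. N1-C8 is the new bond, and N6-C5 is lost. C5-C4 rises to a double bond, and C4-C8 drops to a single bond. C8 is an alkene carbon on the left-hand side and a saturated carbon with four substituents on the right-hand side.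

The one group changed from member to member sits on C8, twice over: two cyano groups in the cyano member, each bound through its carbon, and two 3-pyridyl groups in the 3-pyridyl member, each bound through a ring carbon. On both sides of each reaction these groups stand directly on C8, an atom whose bonds change. On the right-hand side they share C8 with N1 and C4.

Which member has the lower, that is the more negative, reaction energy is said only for differences above 1.0 kcal/mol; the structures of reactants and products were optimised once, at B3LYP-D3(BJ)/def2-SVP, and both levels use them; for both members the reaction energy is taken between the reactant and the product, each at its lowest located minimum, right-hand side less left-hand side; gas phase and electronic energy are common to the four reaction energies.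

Taken at B3LYP/def2-SVP, the reaction energy is 15.8 kcal/mol in the cyano member's case and 9.1 kcal/mol in the 3-pyridyl member's: a difference of 6.7 kcal/mol, and the 3-pyridyl member lies lower.

At B3LYP-D3(BJ)/def2-SVP, 14.6 kcal/mol is computed as the reaction energy of the cyano member, 7.2 kcal/mol as that of the 3-pyridyl member, so that the 3-pyridyl member lies 7.4 kcal/mol lower.

On paper, the 3-pyridyl member's reaction forwards and the cyano member's backwards add up to an exchange, whose energy is the 3-pyridyl member's reaction energy less the cyano member's.

The cyano member's reaction energy shifts by -1.2 kcal/mol between B3LYP/def2-SVP and B3LYP-D3(BJ)/def2-SVP; the 3-pyridyl member's shifts by -1.9 kcal/mol; the difference reads -6.7 kcal/mol at B3LYP/def2-SVP and -7.4 kcal/mol at B3LYP-D3(BJ)/def2-SVP and so changes by 0.7 kcal/mol.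

From 82 reactions of this class 106 pairs were formed and counted: the median sizes are 0.6 kcal/mol for the shift of a reaction energy and 0.4 kcal/mol for the change of a difference; in eight pairs out of ten the change stays at 0.9 kcal/mol or less; of 81 pairs with a lower member at B3LYP/def2-SVP, that member is still the lower at B3LYP-D3(BJ)/def2-SVP in 77, the other one in 1, and the call is too close in 3; that count includes this pair.

For one more pair from the class, no correction is applied: the difference at B3LYP/def2-SVP is taken over at B3LYP-D3(BJ)/def2-SVP, and eight times out of ten that misses by 0.9 kcal/mol or less; of the 81 ranked pairs the ranking survives in 77; the 0.4 kcal/mol of a difference compares with 0.6 kcal/mol for a reaction energy on its own: larger, though not double; whether either level is right in itself, these counts do not say.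

The rule, applied to this pair, misses by 0.7 kcal/mol, within the 0.9 kcal/mol allowed; the 3-pyridyl member stays the lower member, at B3LYP/def2-SVP and at B3LYP-D3(BJ)/def2-SVP.

How often such an estimate holds was counted on some computed cases of the class; for further cases it may hold less often.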